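Let us start with what stands on the board: `FC(F)[CH2:6][OH:4].N#Cc1cccc(C[CH:8]=[O:9])c1>>FC(F)[CH:6]=[O:4].N#Cc1cccc(C[CH2:8][OH:9])c1`. Take the left side first. C6 carries the oxygen O4, with H4 on that oxygen, and it also carries H6 and a difluoromethyl group. C8 is a carbonyl carbon, joined to O9, and a methylene group links it to a benzene ring. That ring bears a cyano group in the meta position. Each side of the arrow holds one alcohol and one carbonyl compound, and the two have traded roles. Now we read off the bonds. H6-C6 and O4-H4 break, H6-C8 and H4-O9 form. C6-O4 rises to a double bond, and C8-O9 drops to a single bond.

The step drawn here, read from left to right, is an uncatalysed transfer of two hydrogens from an alcohol to a carbonyl group.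

How high does the saddle point of this exchange lie? Which kind of energy do we mean when we quote it, and from which starting point do we count?

We fix our convention: the setting, unless another is named: electronic energy, ωB97M-V/def2-TZVP//B3LYP-D3(BJ)/def2-SVP, the gas phase, with a barrier measured from the separated molecules. For the bare saddle point the calculation finds a 31.2 kcal/mol barrier above the separated molecules, in electronic energy at ωB97M-V/def2-TZVP//B3LYP-D3(BJ)/def2-SVP in the gas phase.

Now we walk through the kinds of energy, one at a time. The vibrations at their zero point come in, and the board takes a 28.2 kcal/mol barrier above the separated molecules, in electronic energy with zero-point energy at ωB97M-V/def2-TZVP//B3LYP-D3(BJ)/def2-SVP in the gas phase. The enthalpy of activation is the difference in enthalpy between the transition state and the reactants, the heat that has to go in at constant pressure to reach the saddle point. For this step we write a 27.4 kcal/mol barrier above the separated molecules, in enthalpy at ωB97M-V/def2-TZVP//B3LYP-D3(BJ)/def2-SVP in the gas phase. The next entry is a 41.7 kcal/mol barrier above the separated molecules, in free energy (harmonic, 1 atm) at ωB97M-V/def2-TZVP//B3LYP-D3(BJ)/def2-SVP in the gas phase. A different treatment of the low modes gives a 42.5 kcal/mol barrier above the separated molecules, in free energy (low modes after Grimme, 1 atm) at ωB97M-V/def2-TZVP//B3LYP-D3(BJ)/def2-SVP in the gas phase. The standard state is the remaining switch, and the two entries for it are a 39.9 kcal/mol barrier above the separated molecules, in free energy (harmonic, 1 M) at ωB97M-V/def2-TZVP//B3LYP-D3(BJ)/def2-SVP in the gas phase and a 40.6 kcal/mol barrier above the separated molecules, in free energy (low modes after Grimme, 1 M) at ωB97M-V/def2-TZVP//B3LYP-D3(BJ)/def2-SVP in the gas phase.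

So far every barrier on the board counts from the separated molecules. The two partners also form a complex, and that minimum is a starting point of its own. Here we write a 38.6 kcal/mol barrier above the complex of the two partners, in electronic energy at ωB97M-V/def2-TZVP//B3LYP-D3(BJ)/def2-SVP in the gas phase. The matching free-energy entry is a 36.3 kcal/mol barrier above the complex of the two partners, in free energy (low modes after Grimme, 1 M) at ωB97M-V/def2-TZVP//B3LYP-D3(BJ)/def2-SVP in the gas phase.

How far apart do the two zeros lie at the level of the geometry?

Counted from the complex of the two partners the barrier in electronic energy at B3LYP-D3(BJ)/def2-SVP in the gas phase is 12.1 kcal/mol higher than counted from the separated molecules. One caution: in a basis of this size each partner borrows the other's basis functions once the two are close, which lowers the complex and the transition state by a few kcal/mol against the separated molecules (basis-set superposition).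

Where does the step lead? The step shows an 11.1 kcal/mol reaction energy between the minima at the two ends of the path, in electronic energy at B3LYP-D3(BJ)/def2-SVP in the gas phase. The path carries a 10.6 kcal/mol reaction energy between the minima at the two ends of the path, in electronic energy at ωB97M-V/def2-TZVP//B3LYP-D3(BJ)/def2-SVP in the gas phase.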